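What does the barrier of this step come to in two kinds of calculation, and what should I allow for on a next step like it? The step as drawn is `N#[C:8][NH:5]C/[C:1](N)=[CH:9]/N>>N#[C:8][CH:9](N)[C:1]1(N)C[NH:5]1`. A carbon-carbon bond forms, a carbon-nitrogen bond forms, a carbon-nitrogen bond breaks and a carbon-carbon double bond becomes a single bond: this step and the other members of its class, steps that start from one molecule, taken from two public data sets and computed anew, share this pattern of bonds. Membership goes by the changing bonds and by which of them share an atom, not by what else the molecule bears; the largest member has 10 non-hydrogen atoms. Let us go through the drawing patiently, starting with the groups on the reacting atoms. The reactant is an open chain. N5 is a secondary nitrogen: it carries one hydrogen, the cyano group through C8, and a methylene carbon that links it to C1. C1 is one end of the carbon-carbon double bond and carries an amino group. C9, the other end of the double bond, carries a second amino group and one hydrogen. Now the changes. N5-C8 breaks, and the cyano group is handed across to C9, where C9-C8 forms as a new bond. N5 turns to C1: N5-C1 forms, and C1-C9 drops to a single bond. At the saddle point the reacting atoms N5, C8, C9 and C1 form a ring of four atoms. What is new in the product is a ring of three atoms, closed by N5, the methylene carbon and C1, with C9 outside the ring on C1 and bearing the cyano group, its amino group and its hydrogen. Gas phase, electronic energies, barriers from the minimum at the reactant end of the path; the geometries come from B3LYP-D3(BJ)/def2-SVP. The barrier of this step: 58.7 kcal/mol at B3LYP/def2-SVP; 57.3 kcal/mol at B3LYP-D3(BJ)/def2-SVP; the move, -1.4 kcal/mol. That move has a median of -0.7 kcal/mol in its class (182 steps computed alike) and runs from -1.8 kcal/mol to +0.2 kcal/mol in eight of ten: this step lies inside that span. Here the allowance outweighs the class's median move, -0.7 kcal/mol; take the barrier at B3LYP/def2-SVP of a next step computed alike and add the median of its class; the barrier at B3LYP-D3(BJ)/def2-SVP should lie within 1.1 kcal/mol of that: eight of ten or more of the counted steps lay inside. Taken as it is, this step's barrier at B3LYP/def2-SVP misses the one at B3LYP-D3(BJ)/def2-SVP by 1.4 kcal/mol; once the median is added the distance is 0.7 kcal/mol (the sum: 58.0 kcal/mol): within the allowance. This step belongs to the 182 steps counted.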